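`C[N+:4](C)([O-:2])[CH2:3]/[CH:9]=[CH:8]/c1cccc(F)c1>>C[N:4](C)[O:2][C@@H:8](c1cccc(F)c1)[CH:9]=[CH2:3]`

`C[N+:4](C)([O-:2])[CH2:3]/[CH:9]=[CH:8]/c1ccccc1Cl>>C[N:4](C)[O:2][C@H:8](c1ccccc1Cl)[CH:9]=[CH2:3]`

One class holds both reactions shown: taken from left to right as drawn, either one is a [2,3]-Meisenheimer rearrangement of an allylic amine oxide.

The core is the same in both reactions, the 3-fluorophenyl member and the 2-chlorophenyl member alike. On the left-hand side stands a nitrogen, N4, with a formal plus charge. It carries two methyl groups, the oxygen O2 with a formal minus charge, and the methylene carbon C3. C3 is bonded to C9, and C9 is double-bonded to C8, which carries the aromatic ring. On the right-hand side stands a neutral molecule: N4 is joined to O2, O2 is joined to C8, and C9 and C3 form a terminal double bond. The drawn changes are the same for both members. C8-O2 forms and C3-N4 breaks. C8-C9 drops to a single bond, and C9-C3 rises to a double bond. The one group that is changed is the aromatic substituent: a 3-fluorophenyl group in one member, a 2-chlorophenyl group in the other. On each side that group sits directly on C8, an atom whose bonds change. The halogens are further off: the fluorine stands on the ring carbon two positions along from the one attached to C8, and the chlorine on the ring carbon adjacent to it.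

The structures of reactants and products were optimised once, at B3LYP-D3(BJ)/def2-SVP, and their harmonic frequencies come from that level too; only the kind of energy changes; level and medium stay B3LYP-D3(BJ)/def2-SVP and the gas phase; lower means more negative or less positive, and a lower member is named only where the two differ by more than 1.0 kcal/mol; a reaction energy is, for both members, the difference between the reactant and the product, each at its lowest located minimum, left-hand side subtracted from right-hand side; the conditions behind a free energy are an ideal gas at 1 atm for each molecule, and 298.15 K.

For the reaction energy in electronic energy the calculation returns -12.6 kcal/mol for the 3-fluorophenyl member and -13.8 kcal/mol for the 2-chlorophenyl member: the 2-chlorophenyl member is lower in reaction energy by 1.2 kcal/mol.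

The 3-fluorophenyl member has a reaction energy of -14.6 kcal/mol in free energy, the 2-chlorophenyl member one of -14.7 kcal/mol: too close to call, the difference being 0.1 kcal/mol.

Subtracting the 3-fluorophenyl member's reaction energy from the 2-chlorophenyl member's gives the energy of a formal exchange: the 2-chlorophenyl member's reaction forwards, the 3-fluorophenyl member's backwards.

From electronic energy to free energy, -2.0 kcal/mol is the shift of the 3-fluorophenyl member's reaction energy and -0.9 kcal/mol that of the 2-chlorophenyl member's; the difference reads -1.2 kcal/mol in electronic energy and -0.1 kcal/mol in free energy and so changes by 1.1 kcal/mol.

For this class the count runs over 40 pairs, which draw on 31 reactions: signs aside, the median is 2.0 kcal/mol for a reaction energy's shift and 0.4 kcal/mol for a difference's change, and 0.7 kcal/mol bounds the change in eight pairs out of ten; ranking is possible in electronic energy for 22 pairs: in free energy the ranking comes out the same in 17, opposite in none, too close to call in 5; this pair was itself counted.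

If the pair is a new one of this class, the difference in free energy can be put equal to the one in electronic energy, a rule that is off by 0.7 kcal/mol or less eight times out of ten; the ranking is kept in 17 of 22 ranked pairs; the 0.4 kcal/mol of a difference compares with 2.0 kcal/mol for a reaction energy on its own: at least double; whether the harmonic treatment is right in itself, these counts do not say.

Held against that rule, this pair's difference changes by 1.1 kcal/mol, outside the rule's 0.7 kcal/mol; and a ranking is possible in electronic energy (the 2-chlorophenyl member lower) but not in free energy.

How often such an estimate holds was counted on some computed cases of the class; for further cases it may hold less often.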